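Start with the groups that sit next to the metal in this step: `O=S(=O)([C@H]1CCCC[C:4]1=[O:3])N1CCOCC1.[RuH2:5]<-1<-2(<-[P](CC[NH:1]2CC[P]1(C)C)(C)C)<-[C-]#[O+]>>O=S(=O)([C@H]1CCCC[C@H:4]1[O-:3])N1CCOCC1.[RuH+:5]<-1<-2(<-[C-]#[O+])<-[NH:1](CC[P]1(C)C)CC[P]2(C)C`

In the starting complex Ru5 carries carbon monoxide and an amine pincer with two dimethylphosphino arms. Two hydrides complete the set around Ru5, and H5 is one of them, while the amine nitrogen N1 carries H1. What changes? As the drawing has it, C4-H5 forms while Ru5-H5 breaks. The step is a hydride transfer from ruthenium to a carbonyl carbon, which gives an ion pair. The partner is a six-membered ring ketone, with C4 as its carbonyl carbon, O3 as its oxygen and a sulfonamide group on the ring carbon next to C4. A neural network potential named OrbMol v2 gave energies and coordinates. The two drawn molecules lie together as a single complex at the start.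

The forecaster saw the structures, the type of step, the method and a remark on the start, and no number. The forecaster reasoned that H5, opposite the other hydride, was held by a long, weak bond and stood ready to leave. It weighed the pull of the carbon monoxide against the electron-rich phosphine arms and the amine donor, and judged that the metal remained a strong hydride donor. It reasoned that the sulfonamide group activated C4 by drawing electrons from the carbonyl and helped to carry the growing charge on O3, while the ring added only mild hindrance. The forecaster expected H1 to hydrogen-bond to O3 from the outset and more firmly as charge built, and it judged that this cut the cost of separating charge. It reasoned that separated charge stayed costly in the gas phase, but that the tight ion pair kept enough attraction to leave the step only mildly uphill, behind a low barrier. It placed the saddle point late in energy, near the ion pair, yet it expected the contact between metal and hydrogen to stay only modestly stretched, as in other hydride transfers from such metals.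

Now turn to the calculation. OrbMol v2 was fitted to ωB97M-V/def2-TZVPD, and a small network trained at this level on similar steps corrected the electronic energies. Electronic energies hold no zero-point energy, and a hydrogen moves in this step. Gas-phase electronic energy is meant, measured from the first minimum. The calculation yields a 9.8 kcal/mol barrier. The barrier starts from a single conformer and arrangement of the partners, and a lower one is not ruled out. The forecast of 9.0 kcal/mol for the barrier proved 0.8 kcal/mol too low. The step ends 7.7 kcal/mol above its start, which leaves 2.1 kcal/mol for the reverse step. The forecast of 4.0 kcal/mol for the end minus the start came out 3.7 kcal/mol too low. One barrier of the step, forward or back, lies near the method's error.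

How far has H5 travelled at the saddle point? C4-H5 is 1.60 Å in the transition structure, and Ru5-H5 stands at 1.78 Å at the saddle point. On C4-H5 at the transition state the forecaster said 1.55 Å, which is 0.05 Å too short, and the guess for Ru5-H5 at the transition state, 1.82 Å, came out 0.04 Å too long. How does H5 pass between its partners? At the saddle point the angle Ru5-H5-C4 comes to 140°. And the amine hydrogen? O3···H1 measures 2.00 Å at the saddle point, and N1-H1 comes to 1.03 Å in the transition state. Where does the step finish? The step ends at an ion pair, in which O3 is held by H1 on N1. At the end H5 still bridges to Ru5, though no bond is drawn. No bond lengths are given for the start and the end, as too few were checked.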